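What happens to the bonds when the two molecules of this step combine, and what stands at each reacting atom? The groups at the reacting atoms can be read off the drawn reaction `C[N-:5][N+:6]#[C:1]C(F)(F)F.Clc1cccc([C:7]#[N:2])c1>>C[n:5]1[n:6][c:1](C(F)(F)F)[n:2][c:7]1-c1cccc(Cl)c1`: a methyl group sits on N5, a trifluoromethyl group on C1 and a chlorophenyl ring on C7. The step drawn here, read from left to right, is a 1,3-dipolar cycloaddition of a nitrile imine to a nitrile.

On the left stand two molecules. The nitrile imine is an open chain in which N5 carries the negative formal charge, N6 carries the positive formal charge, and C1 is tied to N6 by a triple bond. N6 bears no group; its only neighbours are N5 and C1. The nitrile is a benzene ring with a chlorine atom meta to the cyano group, whose carbon is C7 and whose nitrogen is N2, tied to each other by a triple bond.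

On the right stands one molecule, with no formal charge on any atom as drawn, built around a five-membered ring that runs N5, N6, C1, N2, C7 and back to N5. Two bonds are new: C1-N2 forms between the carbon end of the nitrile imine and the nitrogen of the nitrile, and N5-C7 forms between the methylated nitrogen and the nitrile carbon. No bond breaks as drawn. C1-N6 and N2-C7, drawn triple on the left, stand in the ring with no triple bond on the right. In the product, C1 has N6, N2 and the trifluoromethyl group as neighbours, and C7 has N2, N5 and the chlorophenyl ring.

Electronic energies in the gas phase are used throughout; by reaction energy is meant the difference between the separate, relaxed molecules of the two sides; only the level of the energy changes: the geometries are those of B3LYP-D3(BJ)/def2-SVP. At B3LYP/def2-SVP this step's reaction energy is -80.6 kcal/mol; at B3LYP-D3(BJ)/def2-SVP it is -87.2 kcal/mol; the shift is -6.6 kcal/mol. For this class (63 counted steps), the shift has a median of -6.2 kcal/mol, eight of ten from -7.2 kcal/mol to -4.5 kcal/mol; among those counted, this step lies inside that span. On a further step of the class, its reaction energy at B3LYP/def2-SVP less 6.2 kcal/mol stands for the one at B3LYP-D3(BJ)/def2-SVP, usually to within 1.7 kcal/mol, as far as that span reaches from the median; such a margin covers the move from one level to the other and says nothing of the error left at the second. This step by the rule: -80.6 kcal/mol less 6.2 kcal/mol comes to -86.8 kcal/mol; at B3LYP-D3(BJ)/def2-SVP the calculation gives -87.2 kcal/mol, a gap of 0.4 kcal/mol, inside the margin.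

How often such an estimate holds was counted on some computed cases of the class; for further cases it may hold less often.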